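Let us begin with what is drawn. The 4-cyanophenyl member is `N#Cc1ccc([C@@H:3]([CH:7]=[CH2:4])[S:8][C:9]#[N:6])cc1>>N#Cc1ccc(/[CH:3]=[CH:7]/[CH2:4][N:6]=[C:9]=[S:8])cc1`, and the cyclopentyl member is `C1CCC([C@@H:3]([CH:7]=[CH2:4])[S:8][C:9]#[N:6])C1>>C1CCC(/[CH:3]=[CH:7]/[CH2:4][N:6]=[C:9]=[S:8])C1`. In both, C3 carries a hydrogen, the vinyl carbon C7 and the sulfur S8, and S8 is joined to C9, which is triply bonded to the nitrogen N6. Reading across the arrow, N6-C4 forms and S8-C3 breaks. In the drawn product, C3-C7 rises to a double bond, C7-C4 drops to a single bond, C9-N6 drops to a double bond and C9-S8 rises to a double bond. The reacting atoms form a ring of six atoms at the transition state.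

One thing differs between the two: the group on C3. That group therefore sits directly on an atom whose bond to S8 breaks. C4, where the nitrogen arrives, is two bonds away from C3. What does exchanging this group do to the barrier? How far has each of the two bonds come at the saddle point? What charge sits on the atoms of the breaking bond?

We fix our convention here: energies are given in electronic energy at ωB97M-V/def2-TZVP//B3LYP-D3(BJ)/def2-SVP in the gas phase, unless something else is named, and a barrier is counted from the reactant at its lowest located minimum. In the calculation, going from the cyclopentyl member to the 4-cyanophenyl member lowers the barrier in electronic energy above the reactant at its lowest located minimum at ωB97M-V/def2-TZVP//B3LYP-D3(BJ)/def2-SVP in the gas phase by 2.5 kcal/mol, from 24.8 kcal/mol to 22.3 kcal/mol.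

Now we look at the two saddle points, and we need one more convention: charges are IAO charges and bond orders are Wiberg bond orders in the IAO basis, at B3LYP-D3(BJ)/def2-SVP. The group stands on C3. We take S8-C3 and then N6-C4. At the transition state of the 4-cyanophenyl member, N6-C4 is less advanced than S8-C3, and at the transition state of the cyclopentyl member, S8-C3 is further along than N6-C4. How evenly do the bonds change in each member? Here, the synchronicity at the transition state of the cyclopentyl member, 0.59, is larger than that at the transition state of the 4-cyanophenyl member, 0.53. Along the path, the transition state is central in both members. Several measures can be set side by side, and the two members are about the same in the mean share of their change in bond order that the two forming and breaking bonds have made, the charge on N6 and the charge on C4, all at the transition state.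

What about the carbon that bears the group? On C3, the charge on C3 at the transition state of the 4-cyanophenyl member, -0.06 e, is more negative than that at the transition state of the cyclopentyl member, -0.03 e. The calculation has S8 with a charge of -0.02 e at the transition state of the 4-cyanophenyl member and S8 with a charge of -0.04 e at the transition state of the cyclopentyl member.

Where does the step end? For the two drawn products, the reaction energy in electronic energy between the reactant and the product, each at its lowest located minimum at ωB97M-V/def2-TZVP//B3LYP-D3(BJ)/def2-SVP in the gas phase for the 4-cyanophenyl member, -8.8 kcal/mol, is lower than that for the cyclopentyl member, -4.4 kcal/mol.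

A second pair of barriers goes on the board: the barrier in electronic energy above the reactant at its lowest located minimum at B3LYP-D3(BJ)/def2-SVP in the gas phase for the 4-cyanophenyl member, 12.2 kcal/mol, is lower than that for the cyclopentyl member, 16.3 kcal/mol.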